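The bonds to be made and broken are read off `C[C:7](Cl)=[C:3]=O.C[C:8](F)=[C:6]=O>>C[C@:7]1(Cl)[C:3](=O)[C@@:8](C)(F)[C:6]1=O`. C7-C6 forms, joining the carbon that bears chlorine in one ketene to the central carbon of the other ketene. C3-C8 forms, joining the central carbon of the chlorine-bearing ketene to the carbon that bears fluorine. No bond breaks outright. C7-C3 drops to a single bond, and C8-C6 drops to a single bond. Each ketene therefore gives up its carbon-carbon double bond and keeps its carbon-oxygen double bond.

Atom by atom, the starting structures are these. C7 carries a methyl group and chlorine and is double-bonded to C3, and C3 is double-bonded to its oxygen. C8 carries a methyl group and fluorine and is double-bonded to C6, and C6 is double-bonded to its oxygen. Each central carbon, C3 and C6, starts with two double bonds and ends with one double bond and two single bonds to carbon. C7 and C8 each start with one double bond and end with four single bonds. The product is a four-membered ring carrying two ketone groups. Around that ring as drawn, the atoms run C7, C3, C8, C6 and back to C7. C3 and C6 share no bond, and C7 and C8 share none, so the two ketenes are joined head to tail. As drawn, C7 and C8 are both stereocentres.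

No structure was relaxed in a solvent: each number there rests on single points at the gas-phase geometries and is set against the gas phase; energies are electronic, at B3LYP-D3(BJ)/def2-SVP, the barrier counted from the complex of the two partners; 0.5 kcal/mol or less counts as about the same. For the union of the two ketenes the calculation finds a barrier of 7.9 kcal/mol in the gas phase. In the drawn product, the oxygens remain on C3 and C6. In acetonitrile the conductor-like model lowers the barrier by 2.8 kcal/mol and SMD lowers it by 2.8 kcal/mol. Chlorine remains on C7 and fluorine on C8. In toluene the conductor-like model lowers the barrier by 1.5 kcal/mol and SMD lowers it by 1.4 kcal/mol. In the conductor-like model the barrier comes out 1.3 kcal/mol lower in acetonitrile than in toluene. By charge is meant the IAO charge. The labelled atoms are, as drawn, the four carbons C7, C3, C8 and C6, and at them C7-C6 forms, C3-C8 forms, C7-C3 drops to a single bond and C8-C6 drops to a single bond. At the transition state the labelled atoms bear 0.11 e less charge, signs aside, than at the reactant end of the path. Take 100 steps computed alike whose labelled atoms bear over 0.10 e less charge, signs aside, at the transition state: acetonitrile in the conductor-like model lowers the barrier in 31 of them, leaves it about the same in 36 and raises it in 33; this step is among the 31 with the lower barrier; in SMD acetonitrile lowers this step's barrier.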